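Which bonds have to be made and broken here? Look at the step as drawn: `[OH+]=C([CH:3]=[CH2:4])/[CH:5]=[CH:6]/c1cccc(C(F)(F)F)c1>>OC1=[CH:5][C@@H:6](c2cccc(C(F)(F)F)c2)[CH2:4][CH+:3]1`. One bond forms, C4-C6, between the methylene end and the carbon that carries the aryl ring. No bond breaks outright. C4-C3 drops to a single bond, and C5-C6 drops to a single bond, as does the carbon-oxygen double bond.

What else can you read off the drawing? In the reactant the central carbon carries the oxygen, with C3 and C5 on either side of it, and the formal positive charge is drawn on that oxygen. The product holds a five-membered ring. There C3 carries the formal positive charge, and the carbon bearing the hydroxyl group is doubly bonded to C5. The aryl ring on C6 carries a trifluoromethyl group.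

The step drawn here, read from left to right, is a Nazarov cyclisation.

So you have one saddle point between two minima, and the word barrier can stand for several numbers. How high is it on our reference setting? What becomes of that figure on the same geometries with other methods? What does a surrounding medium do to it? And where does the step end?

Fix the convention now: the level is ωB97M-V/def2-TZVP//B3LYP-D3(BJ)/def2-SVP in the gas phase and the energies are given in electronic energy, unless something else is named; a barrier is counted from the reactant at its lowest located minimum. How high, then? The calculation gives a 22.3 kcal/mol barrier in electronic energy above the reactant at its lowest located minimum at ωB97M-V/def2-TZVP//B3LYP-D3(BJ)/def2-SVP in the gas phase.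

Now turn to the level of theory. Keeping the structures of the saddle point and of the minima on both sides as B3LYP-D3(BJ)/def2-SVP gave them, the barrier in electronic energy above the reactant at its lowest located minimum in the gas phase is 26.7 kcal/mol at B3LYP-D3(BJ)/def2-SVP, 22.7 kcal/mol at M06-2X/6-311+G(d,p), 23.7 kcal/mol at M06-2X/def2-TZVP, 21.7 kcal/mol at PBE0-D3(BJ)/def2-TZVP and 22.3 kcal/mol at ωB97M-V/def2-TZVP. How does each method stand against the one that made the geometries? Take the shifts in turn. To begin with, set against B3LYP-D3(BJ)/def2-SVP, M06-2X/6-311+G(d,p)//B3LYP-D3(BJ)/def2-SVP lowers the barrier, counted from the reactant at its lowest located minimum, by 4.0 kcal/mol, both in electronic energy in the gas phase. Next, set against B3LYP-D3(BJ)/def2-SVP, M06-2X/def2-TZVP//B3LYP-D3(BJ)/def2-SVP lowers the barrier, counted from the reactant at its lowest located minimum, by 2.9 kcal/mol, both in electronic energy in the gas phase. Finally, set against B3LYP-D3(BJ)/def2-SVP, PBE0-D3(BJ)/def2-TZVP//B3LYP-D3(BJ)/def2-SVP lowers the barrier, counted from the reactant at its lowest located minimum, by 5.0 kcal/mol, both in electronic energy in the gas phase.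

What about the medium? You have two solvents here, each with two continuum models. Going from the gas phase to a conductor-like polarizable continuum model of toluene at B3LYP-D3(BJ)/def2-SVP, in electronic energy, lowers the barrier, counted from the reactant at its lowest located minimum, by 2.2 kcal/mol. Then, going from the gas phase to the SMD (solvation model based on density) continuum model of toluene at B3LYP-D3(BJ)/def2-SVP, in electronic energy, lowers the barrier, counted from the reactant at its lowest located minimum, by 2.7 kcal/mol. For the other solvent, going from the gas phase to a conductor-like polarizable continuum model of acetonitrile at B3LYP-D3(BJ)/def2-SVP, in electronic energy, lowers the barrier, counted from the reactant at its lowest located minimum, by 3.8 kcal/mol. And again, going from the gas phase to the SMD (solvation model based on density) continuum model of acetonitrile at B3LYP-D3(BJ)/def2-SVP, in electronic energy, lowers the barrier, counted from the reactant at its lowest located minimum, by 5.0 kcal/mol.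

Where does the step lead? You get a reaction energy in electronic energy between the minima at the two ends of the path at B3LYP-D3(BJ)/def2-SVP in the gas phase that comes to 12.6 kcal/mol. You also get a reaction energy in electronic energy between the minima at the two ends of the path at ωB97M-V/def2-TZVP//B3LYP-D3(BJ)/def2-SVP in the gas phase that comes to 7.4 kcal/mol.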